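Let us take this one slowly, and you keep the two drawings in front of you. The partners are `C[S-:5]` and `COC(=O)[CH2:3][Br:2]`. Look at what sits on the reacting atoms. S5 carries the formal negative charge and one methyl group, nothing else. C3 is a methylene carbon: it holds two hydrogens, the bromine Br2, and the carbonyl carbon of a methyl ester. So the carbon under attack stands directly next to the ester group, and the leaving atom is bonded to that same carbon.

Now the products, `COC(=O)[CH2:3][S:5]C` and `[Br-:2]`. What has to happen to get there? Only two things. S5-C3 forms, and C3-Br2 breaks. The ester group and both methyl groups are drawn the same on either side of the arrow. The negative charge, drawn on S5 at the start, is drawn on Br2 at the end.

That leaves you with questions the drawings cannot settle. Does the path have an intermediate on it or does it go through in one sweep? Where along the way does the top of the energy profile lie? How high is that top? And how do the two distances stand at the top and further on?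

Two conventions are needed, and then we walk. On the language for bonds: by bond order is meant the Wiberg bond order in the IAO basis, by charge the IAO charge. On the energies: unless something else is named, an energy here is an electronic energy at B3LYP-D3(BJ)/ma-def2-SVP (with p functions on hydrogen) in a conductor-like polarizable continuum model of acetonitrile, and a barrier is counted from the complex of the two partners; the geometries were optimised in that medium too.

Start with the overall form of the path. In the calculation, the path runs in one stage. Where is the top? The transition state comes at 24% of the stretch of the path in which the bonds change. And how is that position to be classed? Judged by how far the bond changes have come, the transition state is early.

Go to that place now and look at C3, with the sulfur on one side of the exchange and the bromine on the other. Ask how long each contact is and what bond order each one carries. 24% into the stretch of the path in which the bonds change, the electronic energy at B3LYP-D3(BJ)/ma-def2-SVP (with p functions on hydrogen) in a conductor-like polarizable continuum model of acetonitrile stands at 0.9 kcal/mol above the complex of the two partners; S5-C3 is 2.76 Å long (bond order 0.23), C3-Br2 is 2.23 Å long (0.65).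

How high is the hurdle, then? The path's own level yields a barrier of 0.9 kcal/mol in electronic energy above the complex of the two partners at B3LYP-D3(BJ)/ma-def2-SVP (with p functions on hydrogen) in a conductor-like polarizable continuum model of acetonitrile. A single-point energy on the same geometries returns a barrier of 5.0 kcal/mol in electronic energy above the complex of the two partners at ωB97M-V/def2-TZVP//B3LYP-D3(BJ)/ma-def2-SVP (with p functions on hydrogen) in a conductor-like polarizable continuum model of acetonitrile. Keep both values in your notes, each with its own method attached.

Before moving on, you can ask where each of the two bonds reaches the midpoint of its own change. For the forming bond, S5-C3 is half changed at 50% of the stretch of the path in which the bonds change. For the breaking bond, C3-Br2 is half changed at 41% of that stretch.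

Now travel toward the product end. What do you look at there? The same two contacts at C3, their lengths and bond orders, and where the energy stands against the starting complex. 74% into the stretch of the path in which the bonds change, the electronic energy at B3LYP-D3(BJ)/ma-def2-SVP (with p functions on hydrogen) in a conductor-like polarizable continuum model of acetonitrile stands at 15.0 kcal/mol below the complex of the two partners; S5-C3 is 2.23 Å long (bond order 0.76), C3-Br2 is 2.71 Å long (0.12).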